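Frontier orbital energies open the analysis of the step `N#C[C:2]1=[CH:6]C[CH:1]=[CH:4]1.c1coc([CH:3]=[S:9])n1>>N#C[C:2]1=[CH:4][C@@H:1]2C[C@H:6]1[C@@H:3](c1ncco1)[S:9]2`. As drawn, from left to right, this step is a hetero-Diels-Alder reaction of a diene with a thiocarbonyl compound. Partner A is `N#C[C:2]1=[CH:6]C[CH:1]=[CH:4]1`, which bears C1, C2, C4 and C6, and partner B is `[S:9]=[CH:3]c1ncco1`, which bears C3 and S9. One convention covers what comes: unless the sentence names something else, read every energy as electronic energy at ωB97M-V/def2-TZVP on geometries from B3LYP-D3(BJ)/def2-SVP in the gas phase and every barrier as measured from the separated molecules. The calculation places the HOMO of partner A at -6.8 eV at B3LYP-D3(BJ)/def2-SVP and the LUMO of partner A at -1.7 eV at B3LYP-D3(BJ)/def2-SVP. Partner B has the HOMO of partner B at -6.2 eV at B3LYP-D3(BJ)/def2-SVP and the LUMO of partner B at -3.0 eV at B3LYP-D3(BJ)/def2-SVP. Which occupied orbital lies closer to the empty orbital of the other molecule? The gap from the HOMO of partner A to the LUMO of partner B at B3LYP-D3(BJ)/def2-SVP, 3.8 eV, is smaller than the gap from the HOMO of partner B to the LUMO of partner A at B3LYP-D3(BJ)/def2-SVP, 4.4 eV.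

The drawn structures then give the bond changes. Partner A is a five-membered ring with double bonds between C2 and C6 and between C1 and C4. A cyano group sits on C2, and a methylene group links C6 and C1. In partner B, C3 carries one hydrogen and a five-membered ring holding oxygen and nitrogen, and a double bond joins C3 to S9. Two bonds form, C6-C3 and C1-S9. C3-S9 drops to a single bond. C6-C2 drops to a single bond, C4-C1 drops to a single bond and C2-C4 rises to a double bond. How far has each new bond come at the transition state, does one run ahead of the other, and which partner gives electrons?

The charges are IAO charges and the bond orders are of Wiberg's kind, in the IAO basis, at B3LYP-D3(BJ)/def2-SVP. The reacting atoms form a ring of six atoms in this exo transition state. The optimised structure, with a single imaginary frequency of 335i cm-1, shows 2.28 Å for C6-C3 and 2.44 Å for C1-S9 at the transition state. The closed product has C6-C3 at 1.56 Å at the product end of the path and C1-S9 at 1.89 Å. The bond order of C6-C3 at the transition state, 0.33, and that of C1-S9, 0.37, are about the same. The bonds drawn to change inside partner A stand at C2-C4 with a bond order of 1.32 at the transition state, C6-C2 with a bond order of 1.38 and C4-C1 with a bond order of 1.44. Partner B shows C3-S9 with a bond order of 1.44. C6-C3 has covered 34% of the way to its product bond order, and C1-S9 has covered 39% of the way to its product bond order. C1-S9 and C6-C3 are about equally far along at the transition state, and along the path C1-S9 and C6-C3 change together. The path has a single stage, and the saddle point is early.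

Which way does charge move? Partner A has given up 0.16 e of charge at the transition state, and partner B has taken up 0.16 e of charge at the transition state. What does it cost to bend each partner into shape? The electronic distortion energy of partner B at B3LYP-D3(BJ)/def2-SVP in the gas phase, 7.2 kcal/mol, is smaller than that of partner A, 12.2 kcal/mol. Between the bent partners the calculation finds an electronic interaction energy of -20.0 kcal/mol between the two distorted partners at the transition state at B3LYP-D3(BJ)/def2-SVP in the gas phase.

How high is the barrier? The step has a 4.2 kcal/mol barrier in electronic energy above the separated molecules at ωB97M-V/def2-TZVP//B3LYP-D3(BJ)/def2-SVP in the gas phase. Where does the step end? Passage to the product comes with a reaction energy that comes to -33.6 kcal/mol in electronic energy between the separate, relaxed molecules of the two sides at ωB97M-V/def2-TZVP//B3LYP-D3(BJ)/def2-SVP in the gas phase.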